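Bonds to make and break in `COC[C:5]1=[CH:3][CH:6]=[CH:4][CH2:9][S:2]1>>COC[C:5](/[CH:3]=[CH:6]\[CH:4]=[CH2:9])=[S:2]`: S2-C9 is the one that breaks, and double bonds change place along the carbon chain. As drawn, from left to right, this step is a six-electron ring opening of a 2H-thiopyran, in which the bond from sulfur to the saturated ring carbon breaks, to an open-chain thiocarbonyl compound with a cis middle double bond. The reactant is a six-membered ring of S2, C5, C3, C6, C4 and C9. S2 is bonded to C5 and C9. C5 carries the methoxymethyl group and is double-bonded to C3. C3, C6 and C4 bear one hydrogen each, C6-C4 is the second ring double bond, and C9 is a methylene between C4 and S2. S2-C5 rises to a double bond, which leaves S2 terminal on C5. C9-C4 rises to a double bond, which makes C9 a terminal methylene. C6-C3 rises to a double bond, the cis one. C4-C6 drops to a single bond, and C3-C5 drops to a single bond. Counted from the reactant at its lowest located minimum: electronic energies, gas phase, geometries from B3LYP-D3(BJ)/def2-SVP throughout. At B3LYP/def2-SVP this step's barrier is 24.5 kcal/mol, at B3LYP-D3(BJ)/def2-SVP 24.2 kcal/mol: a move by -0.3 kcal/mol. In its class 290 steps are computed alike, median move +0.1 kcal/mol; between -0.1 kcal/mol and +0.5 kcal/mol fall eight of ten moves: this step lies under the lower end of that span. The class's median move is small, +0.1 kcal/mol, so it is the allowance that counts; take the barrier at B3LYP/def2-SVP of a next step computed alike and add the median of its class; the barrier at B3LYP-D3(BJ)/def2-SVP should lie within 0.4 kcal/mol of that: no fewer than eight of ten counted steps lay within the allowance. By themselves this step's two barriers differ by 0.3 kcal/mol; with the median added the sum reads 24.6 kcal/mol and misses by 0.4 kcal/mol: within the allowance; for this one step adding the median widens the miss; that allowance is the span's longer side from the median: a step can lie beyond the end nearer the median and within the allowance. This step is itself among the 290 steps counted. With the geometries unchanged, a better level, ωB97M-V/def2-TZVP, gives this step a barrier of 32.0 kcal/mol.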